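A: Let us start from the drawing: `C/[N:4]=[C:3](\c1ccc(Br)cc1)[O:7][c:2]1ccccc1>>C[N:4]([C:3](c1ccc(Br)cc1)=[O:7])[c:2]1ccccc1`. On the left, C3 carries the bromophenyl ring, is joined to O7, and has a double bond to N4. N4 carries a methyl group, and O7 carries the phenyl ring through C2.

B: And on the right?

A: The phenyl ring now sits on N4 through C2. C2-N4 forms and C2-O7 breaks. O7-C3 rises to a double bond, and C3-N4 drops to a single bond.

A: As drawn, from left to right, this step is a Chapman rearrangement.

B: How high is the saddle point on the way there? And how does that figure move with the kind of energy and with the level?

A: The level is ωB97M-V/def2-TZVP//B3LYP-D3(BJ)/def2-SVP in the gas phase and the energies are given in electronic energy, unless something else is named; a barrier is counted from the reactant at its lowest located minimum. For this step the calculation finds a barrier in electronic energy above the reactant at its lowest located minimum at ωB97M-V/def2-TZVP//B3LYP-D3(BJ)/def2-SVP in the gas phase that comes to 40.7 kcal/mol.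

B: Now the kinds of energy, one at a time, starting with zero-point energy.

A: Here the step shows a barrier in electronic energy with zero-point energy above the reactant at its lowest located minimum at ωB97M-V/def2-TZVP//B3LYP-D3(BJ)/def2-SVP in the gas phase that comes to 39.1 kcal/mol.

B: Enthalpy?

A: The step has a barrier in enthalpy above the reactant at its lowest located minimum at ωB97M-V/def2-TZVP//B3LYP-D3(BJ)/def2-SVP in the gas phase that comes to 39.0 kcal/mol.

B: And free energy?

A: The harmonic treatment gives a barrier in free energy (harmonic, 1 atm) above the reactant at its lowest located minimum at ωB97M-V/def2-TZVP//B3LYP-D3(BJ)/def2-SVP in the gas phase that comes to 40.1 kcal/mol.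

B: What about the low modes?

A: Treating them after Grimme gives a barrier in free energy (low modes after Grimme, 1 atm) above the reactant at its lowest located minimum at ωB97M-V/def2-TZVP//B3LYP-D3(BJ)/def2-SVP in the gas phase that comes to 39.5 kcal/mol.

B: What does the standard state refer to?

A: The standard state is the reference concentration of a dissolved species, or the reference pressure of a gas, to which its free energy is referred. For the harmonic treatment the step then shows a barrier in free energy (harmonic, 1 M) above the reactant at its lowest located minimum at ωB97M-V/def2-TZVP//B3LYP-D3(BJ)/def2-SVP in the gas phase that comes to 40.1 kcal/mol. With the low modes after Grimme it shows a barrier in free energy (low modes after Grimme, 1 M) above the reactant at its lowest located minimum at ωB97M-V/def2-TZVP//B3LYP-D3(BJ)/def2-SVP in the gas phase that comes to 39.5 kcal/mol.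

B: Now the same geometries at other levels.

A: Keeping the structures of the saddle point and of the minima on both sides as B3LYP-D3(BJ)/def2-SVP gave them, the barrier in electronic energy above the reactant at its lowest located minimum in the gas phase is 39.7 kcal/mol at B3LYP-D3(BJ)/def2-SVP, 40.2 kcal/mol at B3LYP-D3(BJ)/6-31G(d), 38.2 kcal/mol at PBE0-D3(BJ)/def2-SVP, 40.6 kcal/mol at ωB97X-D/def2-SVP and 40.7 kcal/mol at ωB97M-V/def2-TZVP.

B: And each one against the level of the geometry?

A: Take the smaller basis first: going from B3LYP-D3(BJ)/def2-SVP to B3LYP-D3(BJ)/6-31G(d)//B3LYP-D3(BJ)/def2-SVP, in electronic energy in the gas phase, moves the barrier, counted from the reactant at its lowest located minimum, by 0.5 kcal/mol, which counts as about the same. Next comes the first change of functional: going from B3LYP-D3(BJ)/def2-SVP to PBE0-D3(BJ)/def2-SVP//B3LYP-D3(BJ)/def2-SVP, in electronic energy in the gas phase, lowers the barrier, counted from the reactant at its lowest located minimum, by 1.5 kcal/mol. The third comparison is this: going from B3LYP-D3(BJ)/def2-SVP to ωB97X-D/def2-SVP//B3LYP-D3(BJ)/def2-SVP, in electronic energy in the gas phase, moves the barrier, counted from the reactant at its lowest located minimum, by 1.0 kcal/mol, which counts as about the same.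

B: Where does the step lead?

A: The path ends with a -17.6 kcal/mol reaction energy in electronic energy between the minima at the two ends of the path at B3LYP-D3(BJ)/def2-SVP in the gas phase. The step also shows a -16.6 kcal/mol reaction energy in electronic energy between the minima at the two ends of the path at ωB97M-V/def2-TZVP//B3LYP-D3(BJ)/def2-SVP in the gas phase.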